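In `CO[C:7]1=[CH:6][C@@H:2](C[Si](C)(C)C)[C:9]1=O>>CO[C:7](/[CH:6]=[CH:2]/C[Si](C)(C)C)=[C:9]=O`, the four-membered ring carries a methoxy group on C7, a single hydrogen on C6, a trimethylsilylmethyl group on C2 and the ring carbonyl at C9. C9-C2 breaks, C7-C6 drops to a single bond, C6-C2 rises to a double bond and C9-C7 rises to a double bond.

As drawn, from left to right, this step is an electrocyclic ring opening of a cyclobutenone to a vinylketene.

The forecaster reasoned that the barrier would depend on how well the substituents stabilise the transition state. It thought the trimethylsilylmethyl group on C2 would change the rate very little. The forecaster reasoned that the methoxy group on C7 would not lower the barrier greatly. For the reaction energy, the forecaster reasoned that the relief gained by opening the four-membered ring would be roughly offset by trading a carbon-carbon sigma bond, the ring alkene and a carbonyl for a ketene and a new alkene. It expected the conjugated product alkene to help and the methoxy group on the ketene carbon to disfavour the ketene slightly. The forecaster concluded that the opening would be mildly endothermic.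

The level is ωB97M-V/def2-TZVP//B3LYP-D3(BJ)/def2-SVP in the gas phase and the energies are given in electronic energy, unless something else is named; a barrier is counted from the reactant at its lowest located minimum. The calculation finds a 30.8 kcal/mol barrier in electronic energy above the reactant at its lowest located minimum at ωB97M-V/def2-TZVP//B3LYP-D3(BJ)/def2-SVP in the gas phase. The blind forecast of 27.0 kcal/mol for the barrier in electronic energy above the reactant at its lowest located minimum at ωB97M-V/def2-TZVP//B3LYP-D3(BJ)/def2-SVP in the gas phase lies 3.8 kcal/mol under the calculated value. A second starting point yields a 30.8 kcal/mol barrier in electronic energy above the minimum at the reactant end of the path at ωB97M-V/def2-TZVP//B3LYP-D3(BJ)/def2-SVP in the gas phase.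

The same geometries can be taken through other levels. The barrier in electronic energy above the reactant at its lowest located minimum in the gas phase, always with the saddle point and the minima on both sides as optimised at B3LYP-D3(BJ)/def2-SVP, comes to 27.1 kcal/mol at B3LYP-D3(BJ)/def2-SVP, 26.7 kcal/mol at B3LYP-D3(BJ)/6-31G(d), 24.8 kcal/mol at B3LYP-D3(BJ)/def2-TZVP, 30.4 kcal/mol at PBE0-D3(BJ)/def2-SVP and 30.8 kcal/mol at ωB97M-V/def2-TZVP. Two changes keep the functional: set against B3LYP-D3(BJ)/def2-SVP, B3LYP-D3(BJ)/6-31G(d)//B3LYP-D3(BJ)/def2-SVP moves the barrier, counted from the reactant at its lowest located minimum, by 0.3 kcal/mol, which counts as about the same, both in electronic energy in the gas phase, and set against B3LYP-D3(BJ)/def2-SVP, B3LYP-D3(BJ)/def2-TZVP//B3LYP-D3(BJ)/def2-SVP lowers the barrier, counted from the reactant at its lowest located minimum, by 2.3 kcal/mol, both in electronic energy in the gas phase. A change of functional brings the third shift: set against B3LYP-D3(BJ)/def2-SVP, PBE0-D3(BJ)/def2-SVP//B3LYP-D3(BJ)/def2-SVP raises the barrier, counted from the reactant at its lowest located minimum, by 3.3 kcal/mol, both in electronic energy in the gas phase.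

Continuum solvent comes last, with two models for each of two solvents. One solvent brings two shifts: going from the gas phase to a conductor-like polarizable continuum model of acetonitrile at B3LYP-D3(BJ)/def2-SVP, in electronic energy, moves the barrier, counted from the reactant at its lowest located minimum, by 0.3 kcal/mol, which counts as about the same, and going from the gas phase to the SMD (solvation model based on density) continuum model of acetonitrile at B3LYP-D3(BJ)/def2-SVP, in electronic energy, moves the barrier, counted from the reactant at its lowest located minimum, by 0.7 kcal/mol, which counts as about the same. The other solvent brings two further shifts: going from the gas phase to a conductor-like polarizable continuum model of toluene at B3LYP-D3(BJ)/def2-SVP, in electronic energy, moves the barrier, counted from the reactant at its lowest located minimum, by 0.2 kcal/mol, which counts as about the same, and going from the gas phase to the SMD (solvation model based on density) continuum model of toluene at B3LYP-D3(BJ)/def2-SVP, in electronic energy, moves the barrier, counted from the reactant at its lowest located minimum, by 0.6 kcal/mol, which counts as about the same.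

The path ends with a reaction energy of 12.7 kcal/mol in electronic energy between the minima at the two ends of the path at ωB97M-V/def2-TZVP//B3LYP-D3(BJ)/def2-SVP in the gas phase. Another level records a reaction energy of 11.4 kcal/mol in electronic energy between the minima at the two ends of the path at B3LYP-D3(BJ)/def2-SVP in the gas phase. The separated sides give a reaction energy of 11.5 kcal/mol in electronic energy between the separate, relaxed molecules of the two sides at ωB97M-V/def2-TZVP//B3LYP-D3(BJ)/def2-SVP in the gas phase. The blind forecast of 4.0 kcal/mol for the reaction energy in electronic energy between the separate, relaxed molecules of the two sides at ωB97M-V/def2-TZVP//B3LYP-D3(BJ)/def2-SVP in the gas phase lies 7.5 kcal/mol under the calculated value.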